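The forecaster thought first of the four-membered ring and pictured it holding the two methylene ends of the diene ready to react. The step in question is `C1C[C:8](=[CH2:4])[C:9]1=[CH2:6].c1cc(C[CH:3]=[O:2])ccn1>>c1cc(C[C@H:3]2[CH2:6][C:9]3=[C:8](CC3)[CH2:4][O:2]2)ccn1`. The step drawn here, read from left to right, is a hetero-Diels-Alder reaction of a diene with a heterodienophile. Partner A is `[CH2:6]=[C:9]1CC[C:8]1=[CH2:4]`, which bears C4, C6, C8 and C9, and partner B is `[O:2]=[CH:3]Cc1ccncc1`, which bears O2 and C3.

In partner A the ring atoms C8 and C9 are bonded to each other, C8 carries the methylene carbon C4 and C9 carries the methylene carbon C6. Partner B has its carbonyl group at C3 and O2, and a methylene group links C3 to the pyridine ring. The pyridine nitrogen stands opposite the ring carbon that bears this methylene group. Two bonds form, C6-C3 and C4-O2, and they close a six-membered ring that holds one oxygen and is fused to the four-membered ring. C9-C8 rises to a double bond. C6-C9, C8-C4 and C3-O2 each drop to a single bond. The aldehyde carbon C3 carries one hydrogen and is a stereocentre in the product.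

The forecaster mistook C6 for the more nucleophilic end of the diene, whose two ends are in fact equivalent, and reasoned that C3 would be the electrophilic carbon. It expected C4-O2 to stay the longer of the two contacts at the transition state. It expected a central transition state with the new ring partly built. The forecaster thought the locked ring would spare the diene any conformational penalty. It reasoned that the diene would gain from turning two exocyclic double bonds into one ring double bond. The forecaster assumed that the diene would be electron-rich. It reasoned that the aldehyde would be the weak side of the pair, with only a pyridylmethyl arm on its carbonyl carbon and no Lewis acid present. The forecaster concluded that this aldehyde would keep the barrier up.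

The calculated path is the exo one, and at its transition state the reacting atoms form a ring of six atoms. Distances come first. The optimised structures give a C6-C3 distance of 1.55 Å at the product end of the path and a C6-C3 distance of 2.00 Å at the transition state. The forecast of 2.05 Å for C6-C3 was 0.05 Å too long, which counts as a hit. At the oxygen end of the new ring the calculation has a C4-O2 distance of 1.42 Å at the product end of the path and a C4-O2 distance of 2.05 Å at the transition state. The forecast of 2.30 Å for C4-O2 was 0.25 Å too long.

The next question is how far the bonds have come. The bond orders are of Wiberg's kind, in the IAO basis and the charges are IAO charges, at B3LYP-D3(BJ)/def2-SVP. The two forming bonds stand as C6-C3 with a bond order of 0.51 at the transition state and C4-O2 with a bond order of 0.35. Inside partner A the transition state has C9-C8 with a bond order of 1.36, C6-C9 with a bond order of 1.37 and C8-C4 with a bond order of 1.46. Partner B contributes C3-O2 with a bond order of 1.42. C6-C3 has made 52% of its change in bond order, and C4-O2 has made 36% of its change in bond order. On average the two forming bonds stand at 44% of their change in bond order, alongside a synchronicity of 0.82 at the transition state. The blind forecast that the transition state would be central holds: the transition state is central.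

The charges on the four reacting atoms come next, each taken at the reactant end and at the transition state. The methylene carbon that meets C3 shows C6 with a charge of -0.32 e at the reactant end of the path and C6 with a charge of -0.31 e at the transition state. The methylene carbon that meets O2 shows C4 with a charge of -0.29 e at the reactant end of the path and C4 with a charge of -0.13 e at the transition state. The carbonyl carbon shows C3 with a charge of 0.28 e at the reactant end of the path and C3 with a charge of 0.16 e at the transition state. The carbonyl oxygen shows O2 with a charge of -0.38 e at the reactant end of the path and O2 with a charge of -0.47 e at the transition state.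

The energy of the step is the remaining question. Energies are given in electronic energy at ωB97M-V/def2-TZVP//B3LYP-D3(BJ)/def2-SVP in the gas phase and a barrier is counted from the separated molecules, unless something else is named. The path has a single stage. Over the whole step the calculation gives a -25.6 kcal/mol reaction energy at ωB97M-V/def2-TZVP//B3LYP-D3(BJ)/def2-SVP in the gas phase, in electronic energy, between the separate, relaxed molecules of the two sides.

Now a look at the frontier orbitals of the two partners. Partner A has the HOMO of partner A at -6.2 eV at B3LYP-D3(BJ)/def2-SVP and the LUMO of partner A at -1.1 eV at B3LYP-D3(BJ)/def2-SVP. Partner B has the HOMO of partner B at -6.9 eV at B3LYP-D3(BJ)/def2-SVP and the LUMO of partner B at -1.1 eV at B3LYP-D3(BJ)/def2-SVP. The gap from the HOMO of partner A to the LUMO of partner B at B3LYP-D3(BJ)/def2-SVP, 5.2 eV, is smaller than the gap from the HOMO of partner B to the LUMO of partner A at B3LYP-D3(BJ)/def2-SVP, 5.8 eV.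

Then comes the cost of bending both partners into their transition-state shapes. The electronic distortion energy of partner A at B3LYP-D3(BJ)/def2-SVP in the gas phase, 26.5 kcal/mol, is larger than that of partner B, 17.8 kcal/mol. The 26.5 kcal/mol of electronic energy to distort partner A, the 17.8 kcal/mol of electronic energy to distort partner B and the electronic interaction energy of -26.5 kcal/mol between them add up to the barrier of 17.8 kcal/mol in electronic energy above the separated molecules at B3LYP-D3(BJ)/def2-SVP in the gas phase.

Surrounding the molecules with a continuum medium changes that count. Going from the gas phase to the SMD (solvation model based on density) continuum model of toluene at B3LYP-D3(BJ)/def2-SVP, in electronic energy, raises the barrier, counted from the separated molecules, by 1.4 kcal/mol. Going from the gas phase to the SMD (solvation model based on density) continuum model of acetonitrile at B3LYP-D3(BJ)/def2-SVP, in electronic energy, raises the barrier, counted from the separated molecules, by 2.7 kcal/mol.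

Last comes the height of the climb across the methods. With the saddle point and the minima on both sides kept as optimised at B3LYP-D3(BJ)/def2-SVP, the barrier in electronic energy above the separated molecules in the gas phase comes to 17.8 kcal/mol at B3LYP-D3(BJ)/def2-SVP, 25.8 kcal/mol at B3LYP/6-31G(d), 21.7 kcal/mol at B3LYP-D3(BJ)/def2-TZVP, 18.2 kcal/mol at PBE0-D3(BJ)/def2-TZVP and 23.6 kcal/mol at ωB97M-V/def2-TZVP. The blind forecast of 26.0 kcal/mol for the barrier in electronic energy above the separated molecules at ωB97M-V/def2-TZVP//B3LYP-D3(BJ)/def2-SVP in the gas phase was 2.4 kcal/mol too high.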